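Look at the board with me and read this step from left to right: `CS[C:4]([O:6][C@@H:1](CCOC(C)=O)[CH2:3]C)=[S:5]>>CC(=O)OCC/[CH:1]=[CH:3]\C.CS[C:4](=[O:6])[SH:5]`. As drawn, from left to right, this step is a Chugaev elimination.

The forecaster's first thought on seeing these structures was that S5 should reach over to H3 and take it from C3, in one cyclic arrangement of six atoms. You can check what that asks for by reading the drawing yourself. What is attached to what? C1 carries O6, C3 and the chain that ends in the ester group. C3 carries H3 and a methyl group. O6 links C1 to C4, and C4 bears S5 as a thiocarbonyl sulfur, along with a second sulfur that holds a methyl group. On the right-hand side, C1 and C3 share a double bond in the alkene, and the second product has O6 double-bonded to C4 and the former H3 sitting on S5. So H3-S5 forms, H3-C3 breaks and C1-O6 breaks, while C3-C1 rises to a double bond, O6-C4 rises to a double bond and C4-S5 drops to a single bond.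

How high should the barrier be, then? The forecaster argued that the lack of acid or base assistance should keep the barrier up. It reasoned that a soft, willing hydrogen acceptor in S5 and a weak carbon-oxygen bond to the thiocarbonyl group should pull the other way. And the transition state? The forecaster pictured H3 between C3 and S5, with H3-C3 clearly stretched and the H3-S5 contact already short. It assumed that a bond from sulfur to hydrogen should be naturally longer than one from carbon to hydrogen. The forecaster concluded that the overall balance should put the transition state in the middle of the path.

Now for the calculation. One convention before any energy: here the level is ωB97M-V/def2-TZVP//B3LYP-D3(BJ)/def2-SVP in the gas phase, energies are told in electronic energy and a barrier is measured from the minimum at the reactant end of the path, save where something else is named. How high is the barrier? The calculation gives a 35.9 kcal/mol barrier above the minimum at the reactant end of the path, in electronic energy at ωB97M-V/def2-TZVP//B3LYP-D3(BJ)/def2-SVP in the gas phase. The blind forecast of 36.0 kcal/mol for the barrier in electronic energy above the minimum at the reactant end of the path at ωB97M-V/def2-TZVP//B3LYP-D3(BJ)/def2-SVP in the gas phase turned out 0.1 kcal/mol too high, which counts as a hit. Across the whole step you also have a reaction energy of 7.1 kcal/mol between the minima at the two ends of the path, in electronic energy at ωB97M-V/def2-TZVP//B3LYP-D3(BJ)/def2-SVP in the gas phase.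

Next, what does the saddle point look like? The optimised structure has a single imaginary frequency of 346i cm-1 and an angle H3-C3-C1-O6 of -1° at the transition state. Take the bond that H3 leaves. You begin with H3-C3 measuring 1.10 Å at the reactant end of the path and arrive at H3-C3 measuring 1.22 Å at the transition state. The forecast of 1.40 Å for H3-C3 turned out 0.18 Å too long. Now look at the other side of H3, where the new bond closes. The path ends with H3-S5 measuring 1.36 Å at the product end of the path, and the saddle point has H3-S5 measuring 1.85 Å at the transition state. The forecast of 1.62 Å for H3-S5 turned out 0.23 Å too short. What about the carbon-oxygen bond that breaks? Here you read C1-O6 measuring 1.46 Å at the reactant end of the path and then C1-O6 measuring 2.17 Å at the transition state.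

Two more questions need a convention: the charges are IAO charges and the bond orders are of Wiberg's kind, in the IAO basis, at B3LYP-D3(BJ)/def2-SVP. Where does the charge go? Look at the oxygen that the breaking bond leaves: you read O6 with a charge of -0.31 e at the reactant end of the path and then O6 with a charge of -0.45 e at the transition state. The hydrogen in flight shows H3 with a charge of 0.14 e at the reactant end of the path and then H3 with a charge of 0.18 e at the transition state.

Now the bond orders at the saddle point. The three bonds that form or break show a bond order of 0.60 for H3-C3, a bond order of 0.29 for H3-S5 and a bond order of 0.24 for C1-O6. The bonds around them show a bond order of 1.30 for C3-C1, a bond order of 1.53 for O6-C4 and a bond order of 1.29 for C4-S5. Put two of these side by side: the bond order of H3-C3 at the transition state, 0.60, is larger than that of C1-O6, 0.24.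

How far along is each bond, then? H3-S5 stands at 31% of its change in bond order at the transition state, H3-C3 stands at 37% of its change in bond order and C1-O6 stands at 72% of its change in bond order. On average the three forming and breaking bonds stand at 46% of their change in bond order, and the step has a synchronicity of 0.73 at the transition state. Which bond moves ahead? C1-O6 is further along than H3-S5 at the transition state, and C1-O6 is further along than H3-C3 at the transition state. What of the two bonds to the hydrogen? Along the path H3-C3 and H3-S5 change together. What does the motion itself look like? H3-S5 makes up 48% of the stretching of the three forming and breaking bonds in the imaginary mode, H3-C3 makes up 24% of the stretching of the three forming and breaking bonds in the imaginary mode and C1-O6 makes up 28% of the stretching of the three forming and breaking bonds in the imaginary mode. How many stages do you count? The path has a single stage. And the look of the transition state? The blind forecast that the transition state would be central holds: this is a central transition state.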